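Notes to self on what "the barrier" means for this cycloaddition. Start with the drawings. The diene is `Cl/[CH:6]=[CH:3]/[CH:5]=[CH2:2]`: a chlorine atom sits on the terminal carbon C6, and the other terminus, C2, is a plain methylene end. The dienophile is `C[C:7]1=[CH:1]CCC1=O`: a five-membered ring in which C7 bears a methyl group and stands next to the carbonyl carbon, while C1 bears a hydrogen and a ring methylene. In the product `C[C@:7]12C(=O)CC[C@H:1]1[CH2:2][CH:5]=[CH:3][C@H:6]2Cl` two new bonds appear, C2-C1 forms and C6-C7 forms, so C7 ends up with four carbon neighbours and sits beside the carbon that carries chlorine. C5-C3 rises to a double bond, while C6-C3, C5-C2 and C7-C1 drop to single bonds. The reacting atoms form a ring of six atoms at the transition state, and the approach is endo.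

From the structures alone, the forecaster reasoned that the methyl group on C7 and the chlorine on C6 would meet at one of the new bonds and make the climb harder. It thought that chlorine would help the diene only weakly and that the methyl group would make the dienophile a poorer partner. The forecaster judged that the carbonyl should still give the usual help of an enone. For the reaction energy, the forecaster expected a strong release from trading two pi bonds for two sigma bonds. It reasoned that the new quaternary centre and the fused five-six skeleton would pull the value toward the weaker end of the usual range.

Convention for what comes next: unless something else is named, an energy here is an electronic energy at ωB97M-V/def2-TZVP on geometries from B3LYP-D3(BJ)/def2-SVP in the gas phase, and a barrier is counted from the separated molecules. For the endo saddle point the calculation finds a 21.1 kcal/mol barrier in electronic energy above the separated molecules at ωB97M-V/def2-TZVP//B3LYP-D3(BJ)/def2-SVP in the gas phase. On that number: the blind forecast of 24.0 kcal/mol for the barrier in electronic energy above the separated molecules at ωB97M-V/def2-TZVP//B3LYP-D3(BJ)/def2-SVP in the gas phase was 2.9 kcal/mol too high. Across the whole step the result is a reaction energy in electronic energy between the separate, relaxed molecules of the two sides at ωB97M-V/def2-TZVP//B3LYP-D3(BJ)/def2-SVP in the gas phase that comes to -38.5 kcal/mol. The blind forecast of -33.0 kcal/mol for the reaction energy in electronic energy between the separate, relaxed molecules of the two sides at ωB97M-V/def2-TZVP//B3LYP-D3(BJ)/def2-SVP in the gas phase was 5.5 kcal/mol too high.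

Now the starting point of the count. The two partners form a complex on the way in, and from it the same saddle point shows a 22.9 kcal/mol barrier in electronic energy above the complex of the two partners at ωB97M-V/def2-TZVP//B3LYP-D3(BJ)/def2-SVP in the gas phase. At the geometry's own level, counted from the complex of the two partners the barrier in electronic energy at B3LYP-D3(BJ)/def2-SVP in the gas phase is 3.8 kcal/mol higher than counted from the separated molecules. One caution: in a basis of this size each partner borrows the other's basis functions once the two are close, which lowers the complex and the transition state by a few kcal/mol against the separated molecules (basis-set superposition).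

Next the level of theory, geometries untouched: with the saddle point and the minima on both sides kept as optimised at B3LYP-D3(BJ)/def2-SVP, the barrier in electronic energy above the separated molecules in the gas phase comes to 13.3 kcal/mol at B3LYP-D3(BJ)/def2-SVP, 16.7 kcal/mol at M06-2X/6-31G(d), 11.7 kcal/mol at PBE0-D3(BJ)/def2-SVP, 17.7 kcal/mol at ωB97X-D/def2-SVP and 21.1 kcal/mol at ωB97M-V/def2-TZVP. Against the geometry's own level, going from B3LYP-D3(BJ)/def2-SVP to PBE0-D3(BJ)/def2-SVP//B3LYP-D3(BJ)/def2-SVP, in electronic energy in the gas phase, lowers the barrier, counted from the separated molecules, by 1.6 kcal/mol. In the same comparison, going from B3LYP-D3(BJ)/def2-SVP to ωB97X-D/def2-SVP//B3LYP-D3(BJ)/def2-SVP, in electronic energy in the gas phase, raises the barrier, counted from the separated molecules, by 4.4 kcal/mol.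

Solvent models come at the end. For acetonitrile, going from the gas phase to the SMD (solvation model based on density) continuum model of acetonitrile at B3LYP-D3(BJ)/def2-SVP, in electronic energy, moves the barrier, counted from the separated molecules, by 0.1 kcal/mol, which counts as about the same. For toluene, going from the gas phase to the SMD (solvation model based on density) continuum model of toluene at B3LYP-D3(BJ)/def2-SVP, in electronic energy, moves the barrier, counted from the separated molecules, by 1.0 kcal/mol, which counts as about the same.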